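Which groups sit on the reacting atoms here? Read them off the drawing: `C/[N+:5]([O-:2])=[CH:9]/C#N.FC(F)(F)[C:1]#[N:8]>>C[N:5]1[O:2][C:1](C(F)(F)F)=[N:8][C@H:9]1C#N`. As drawn, from left to right, this step is a 1,3-dipolar cycloaddition of a nitrone to a nitrile.

Take the nitrone. N5 carries a methyl group and O2, and a double bond joins it to C9. As drawn, N5 bears the positive formal charge and O2 the negative one. What is on C9? One hydrogen and a cyano group. That puts a cyano group directly on a reacting carbon, and a methyl group on the nitrogen bonded to that carbon.

Now the other molecule. Its carbon, C1, carries a trifluoromethyl group, and a triple bond joins C1 to N8. N8 carries no other group. Notice that the molecule on the left also holds a carbon-nitrogen triple bond, the one in its cyano group. That group stands unchanged on both sides of the arrow, and none of its atoms is labelled.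

Which bonds change? Two bonds form. C9-N8 joins the carbon of the nitrone to the nitrogen of the partner, and O2-C1 joins the oxygen of the nitrone to the carbon of the partner. C9-N5 drops to a single bond, and N8-C1 drops to a double bond.

What is new in the product? A five-membered ring holding N5, O2, C1, N8 and C9, closed by the two new bonds, with no formal charge left on it. C1 now bears the trifluoromethyl group, O2 and a double bond to N8. C9 is now a stereocentre, bearing its hydrogen, its cyano group, N5 and N8.

Electronic energies in the gas phase, barriers from the separated molecules; both levels on geometries from B3LYP-D3(BJ)/def2-SVP. +4.2 kcal/mol: by so much this step's barrier moves from B3LYP-D3(BJ)/def2-SVP, 9.4 kcal/mol, to B3LYP-D3(BJ)/def2-TZVP, 13.6 kcal/mol. Of its class 36 steps are computed alike: for them that move has a median of +4.7 kcal/mol, and eight of ten lie between +4.1 kcal/mol and +5.8 kcal/mol: this step lies inside that span. A next step of this class computed alike: its barrier at B3LYP-D3(BJ)/def2-SVP plus the class's median, give or take 1.1 kcal/mol, is what to expect at B3LYP-D3(BJ)/def2-TZVP: it held in eight of ten or more of these steps. For this step too the sum came within the allowance: 14.1 kcal/mol, 0.5 kcal/mol from its barrier at B3LYP-D3(BJ)/def2-TZVP; taken as it is, the barrier at B3LYP-D3(BJ)/def2-SVP misses that at B3LYP-D3(BJ)/def2-TZVP by 4.2 kcal/mol; this step is one of the 36 steps counted.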